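Which groups sit on and next to the reacting atoms? The step is drawn as `C[Se@@:6](=[O:9])[CH2:5][CH2:1]CCl>>C[Se:6][OH:9].ClC[CH:1]=[CH2:5]`. As drawn, from left to right, this step is a selenoxide syn elimination.

In the reactant `C[Se@@:6](=[O:9])[CH2:5][CH2:1]CCl`, Se6 bears a methyl group and the oxygen O9 and is joined to the methylene carbon C5. Next to C5 stands C1, which holds H1 and carries the chloromethyl group.

What are the molecules on the product side? The species `C[Se:6][OH:9]` is methaneselenenic acid, with the methyl group and O9 on Se6 and the former H1 on O9. The species `ClC[CH:1]=[CH2:5]` is allyl chloride, with C5 as its methylene end and the chloromethyl group on C1.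

Which bonds change between the named atoms? H1-O9 is new on the product side. H1-C1 and C5-Se6 are gone. C1-C5 rises to a double bond. The selenium-oxygen bond is drawn double in the reactant and single in the acid.

Reaction energies are differences between the separate, relaxed molecules of the two sides; all energies are electronic energies in the gas phase; the geometries come from B3LYP-D3(BJ)/def2-SVP and stay the same at both levels. For this step the calculation gives a reaction energy of 3.4 kcal/mol at M06-2X/def2-TZVP and of 3.9 kcal/mol at ωB97M-V/def2-TZVP, a shift of +0.5 kcal/mol. For this class (99 counted steps), the shift has a median of +1.0 kcal/mol, eight of ten from +0.6 kcal/mol to +1.4 kcal/mol; this step is among those counted and lies under that span. Given a further step of the class, its reaction energy at M06-2X/def2-TZVP plus 1.0 kcal/mol stands for the one at ωB97M-V/def2-TZVP, usually to within 0.4 kcal/mol (how far that span reaches from its median); the margin is on the shift between the two levels alone, not on how accurate either level is. For this step the rule yields 3.4 kcal/mol plus 1.0 kcal/mol, that is 4.4 kcal/mol; the value computed at ωB97M-V/def2-TZVP is 3.9 kcal/mol, a gap of 0.5 kcal/mol, outside the margin.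

How often such an estimate holds was counted on some computed cases of the class; for further cases it may hold less often.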